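Both reactants, `O=[c:3]1[o:4][n:7][c:2](-[c:8]2c(F)c(F)c(F)c(F)c2F)[o:9]1` and `COc1cc[c:8](-[c:2]2[n:7][o:4][c:3](=O)[o:9]2)cc1`, carry the same five-membered ring of two carbons, two oxygens and one nitrogen. The ring runs C2, N7, O4, C3, O9 and back to C2; C3 carries a carbonyl oxygen, and C2 carries the aryl group through C8. Only that aryl group differs. The pentafluorophenyl ring has a fluorine on each of its five other carbons, and the 4-methoxyphenyl ring has its methoxy group on the carbon opposite C8. The change thus touches the ring that holds a reacting atom: C8-N7 forms and C8-C2 breaks, while N7-O4 and C3-O9 break in the same step. C2-O9 and C3-O4 each rise to a double bond. The products are carbon dioxide and an aryl isocyanate.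

The forecaster reasoned that breaking N7-O4 would leave the nitrogen electron-poor as the aryl group slides over to it. The forecaster pictured a bridged arrangement in which C8 would be partly bonded to both C2 and N7 and the ring would carry positive character. A para methoxy group should donate into that position and stabilize the bridged transition state. Five fluorine atoms should do the opposite and make the ring a poor migrating group. The forecaster concluded that the 4-methoxyphenyl member would have the lower barrier and put a size on the gap.

Energies are given in electronic energy at ωB97M-V/def2-TZVP//B3LYP-D3(BJ)/def2-SVP in the gas phase, unless something else is named, and a barrier is counted from the reactant at its lowest located minimum. On the order of the two members, the blind forecast that the 4-methoxyphenyl member would have the lower barrier does not hold: the barrier in electronic energy above the reactant at its lowest located minimum at ωB97M-V/def2-TZVP//B3LYP-D3(BJ)/def2-SVP in the gas phase for the pentafluorophenyl member, 40.4 kcal/mol, is lower than that for the 4-methoxyphenyl member, 44.8 kcal/mol. The blind forecast of 4.0 kcal/mol for the gap by which the 4-methoxyphenyl member would lie below the other, both barriers taken in electronic energy above the reactant at its lowest located minimum at ωB97M-V/def2-TZVP//B3LYP-D3(BJ)/def2-SVP in the gas phase, came out 8.4 kcal/mol too large. The barrier in electronic energy above the reactant at its lowest located minimum at ωB97M-V/def2-TZVP//B3LYP-D3(BJ)/def2-SVP in the gas phase of the pentafluorophenyl member lies 4.4 kcal/mol below that of the 4-methoxyphenyl member. For comparison, the barrier in electronic energy above the reactant at its lowest located minimum at B3LYP-D3(BJ)/def2-SVP in the gas phase for the 4-methoxyphenyl member, 41.5 kcal/mol, is higher than that for the pentafluorophenyl member, 37.5 kcal/mol. The step ends with carbon dioxide and the aryl isocyanate, and the reaction energy in electronic energy between the separate, relaxed molecules of the two sides at ωB97M-V/def2-TZVP//B3LYP-D3(BJ)/def2-SVP in the gas phase for the pentafluorophenyl member, -42.6 kcal/mol, is lower than that for the 4-methoxyphenyl member, -35.9 kcal/mol.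

By bond order is meant the Wiberg bond order in the IAO basis, at B3LYP-D3(BJ)/def2-SVP. The group sits on C8. The next question concerns the two bonds at that atom, C8-N7 and C8-C2, and the step as a whole. The two members are about the same in the C8-N7 distance, the C8-C2 distance, the mean share of their change in bond order that the four forming and breaking bonds have made and the synchronicity, all at the transition state. The transition state is central in both members. The two structures show 2.14 Å for C8-N7 and 1.52 Å for C8-C2 and 1.88 Å for N7-O4 and 2.17 Å for C3-O9 at the transition state of the pentafluorophenyl member, beside 2.12 Å for C8-N7 and 1.52 Å for C8-C2 and 1.96 Å for N7-O4 and 1.99 Å for C3-O9 at the transition state of the 4-methoxyphenyl member.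

Then come the two bonds of the ring that open. For N7-O4, N7-O4 at the transition state of the 4-methoxyphenyl member, 1.96 Å, is longer than that bond at the transition state of the pentafluorophenyl member, 1.88 Å. For C3-O9, C3-O9 at the transition state of the 4-methoxyphenyl member, 1.99 Å, is shorter than that bond at the transition state of the pentafluorophenyl member, 2.17 Å. Within the fluorinated member, C3-O9 is further along than N7-O4 at the transition state of the pentafluorophenyl member. Within the methoxy member, at the transition state of the 4-methoxyphenyl member, C8-C2 and C8-N7 are about equally far along, and N7-O4 is further along than C8-N7 at the transition state of the 4-methoxyphenyl member.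

Does the N7-O4 distance at the transition state go with the barrier in this pair?

In this pair the lower barrier in electronic energy above the reactant at its lowest located minimum at ωB97M-V/def2-TZVP//B3LYP-D3(BJ)/def2-SVP in the gas phase goes with the shorter N7-O4 distance at the transition state.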